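What barrier does the step `O=[CH:6][CH2:4]CO>>[H][H].O=[C:6]=[CH:4]CO` have, and what does its transition state look like?

The forecaster reasoned that H6 on C6 and H4 on C4 would leave in a single concerted event. In the drawing, C6 carries the carbonyl oxygen and H6, while C4 carries H4, a second hydrogen and a short chain that ends in a hydroxyl group. On the product side, C4 and C6 are joined by a double bond, C6 is doubly bonded to oxygen, and the two hydrogens have left as dihydrogen. So H4-H6 forms, C4-H4 and C6-H6 break, and C4-C6 rises to a double bond.

The forecaster expected C6, H6, H4 and C4 to make up the cycle of the transition structure. The two hydrogens would have to approach each other across that cycle. Two carbon-hydrogen bonds would have to break, and the forecaster judged that the developing H4-H6 bond could not yet compensate for them. It thought the chain on C4 would give little relief, with a hydroxyl group too remote to reach the reacting hydrogens. The forecaster assumed the carbonyl oxygen would help only marginally by polarizing H6 and H4 in opposite senses. The forecaster concluded with one figure for the barrier, in the range it expected for dihydrogen loss from aldehydes.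

Because the step should be endothermic and its product should have a very different bonding pattern, the transition state should be late. The forecaster expected both carbon-hydrogen bonds to be well stretched there. It guessed a C4-H4 distance beyond that of a normal bond. It expected the forming H4-H6 contact to be somewhat longer than in free dihydrogen, with a product-like character.

The geometry comes first, and the natural starting point is the pair of bonds that must break. The calculation has a C4-H4 distance of 1.11 Å at the reactant end of the path and a C6-H6 distance of 1.12 Å.

Next comes the saddle point itself, beginning with the bond to H4. The optimised structure has a C4-H4 distance of 1.79 Å at the transition state. The forecast of 1.50 Å for C4-H4 is 0.29 Å shorter than the calculated value.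

Now the contact between the two hydrogens, whose final value is that of the departed molecule. Dihydrogen itself appears with an H4-H6 distance of 0.76 Å at the product end of the path. The contact in the saddle-point geometry comes to an H4-H6 distance of 1.09 Å at the transition state. The forecast of 0.95 Å for H4-H6 is 0.14 Å shorter than the calculated value.

On the remaining bond, C6-H6 at the transition state, 1.24 Å, is shorter than C4-H4, 1.79 Å.

Distances alone leave open how far each bond has come, and the electrons have to be consulted as well. By bond order is meant the Wiberg bond order in the IAO basis, by charge the IAO charge, at B3LYP-D3(BJ)/def2-SVP. The computed structure carries a bond order of 0.20 for C4-H4 at the transition state, a bond order of 0.57 for C6-H6 and a bond order of 0.20 for H4-H6. The link between the two carbons stands at a bond order of 1.34 for C4-C6. C4-H4 has covered 78% of the way to its product bond order, while C6-H6 has covered 36% of the way to its product bond order. H4-H6 has covered 21% of the way to its product bond order. On average the three forming and breaking bonds stand at 45% of their change in bond order. The blind forecast that the transition state would be late does not hold: the transition state is central. In sequence, along the path C4-H4 changes before H4-H6, and along the path C4-H4 changes before C6-H6.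

The energies remain. Barriers are counted from the minimum at the reactant end of the path; unless something else is named they are given in electronic energy, in the gas phase, at ωB97M-V/def2-TZVP//B3LYP-D3(BJ)/def2-SVP. The overall step comes with a reaction energy of 34.9 kcal/mol in electronic energy between the minima at the two ends of the path at ωB97M-V/def2-TZVP//B3LYP-D3(BJ)/def2-SVP in the gas phase. For the climb itself, the barrier in electronic energy above the minimum at the reactant end of the path in the gas phase, always with the saddle point and the minima on both sides as optimised at B3LYP-D3(BJ)/def2-SVP, comes to 81.2 kcal/mol at B3LYP-D3(BJ)/def2-SVP, 84.5 kcal/mol at M06-2X/def2-TZVP and 84.5 kcal/mol at ωB97M-V/def2-TZVP. The blind forecast of 82.0 kcal/mol for the barrier in electronic energy above the minimum at the reactant end of the path at ωB97M-V/def2-TZVP//B3LYP-D3(BJ)/def2-SVP in the gas phase lies 2.5 kcal/mol under the calculated value.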